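The forecaster thought at once of a formyl group walking from carbon to oxygen inside one molecule. Let us put the reactant on the board, `C[C:5](C)([CH:6]=O)[C:1](N)=[O:7]`, and next to it the product, `C[C:5](C)=[C:1](N)[O:7][CH:6]=O`. C5 is the quaternary carbon: it bears two methyl groups, the formyl carbon C6 and the amide carbon C1. C1 in turn bears the amino group and the oxygen O7. In the step we are looking at, C5-C6 breaks and C6-O7 forms. In the drawn structures C1-C5 rises to a double bond and C1-O7 drops to a single bond. No hydrogen moves anywhere.

The forecaster reasoned that one bond breaking and one bond forming, with no proton to shuffle, would go through a four-centre arrangement of C5, C1, O7 and C6. It reasoned that such a geometry should leave the migrating carbon poorly bonded to both partners at once, and that the barrier should be costly for that reason. The forecaster thought the amino group on C1 would temper the cost by pushing electron density toward O7. It also expected some help from trading a carbon-carbon single bond for a carbon-oxygen single bond in the product. On the geometry, the forecaster pictured the breaking bond as stretched beyond its normal length, and it pictured the forming bond as still long. To the forecaster that looked like a fairly symmetric arrangement, so it expected the saddle point to lie roughly midway along the path.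

Now we turn to the optimised structures. The reacting atoms at the saddle point do form a ring of four atoms, and the calculation finds a single imaginary frequency of 502i cm-1 there. We begin with the bond that has to go. The minimum we leave shows a C5-C6 distance of 1.53 Å at the reactant end of the path, and the saddle point shows a C5-C6 distance of 2.13 Å at the transition state. On that length, the forecast of 2.10 Å for C5-C6 is 0.03 Å shorter than the calculated value and counts as a hit. The next bond to ask about is the new one to oxygen. In the saddle-point geometry we read a C6-O7 distance of 1.68 Å, and the finished bond has a C6-O7 distance of 1.34 Å at the product end of the path. The blind forecast of 1.95 Å for C6-O7 at the transition state is 0.27 Å longer than the calculated value.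

How does the imaginary mode divide between these two bonds? Here C6-O7 makes up 59% of the stretching of the two forming and breaking bonds in the imaginary mode, and C5-C6 makes up 41% of the stretching of the two forming and breaking bonds in the imaginary mode.

Lengths are one measure of the bonding, and bond orders are another. A word on definitions for what comes next: by bond order is meant the Wiberg bond order in the IAO basis, by charge the IAO charge, at B3LYP-D3(BJ)/def2-SVP. The migrating carbon is held by C5-C6 with a bond order of 0.35 at the transition state and by C6-O7 with a bond order of 0.55. The backbone of the ring has C1-C5 with a bond order of 1.22 and C1-O7 with a bond order of 1.20. Expressed as progress, C5-C6 has made 64% of its change in bond order, while C6-O7 has made 49% of its change in bond order. Furthermore, on average the two forming and breaking bonds stand at 57% of their change in bond order. As to where the saddle point sits, the blind forecast that the transition state would be central holds: this is a central transition state. The scan of the whole path adds that along the path the bonds change in one stage.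

What remains on the board is the height of the climb. We fix the convention once: barriers are counted from the minimum at the reactant end of the path; unless something else is named they are given in electronic energy, in the gas phase, at ωB97M-V/def2-TZVP//B3LYP-D3(BJ)/def2-SVP. The two ends of the path are separated by a reaction energy of 16.9 kcal/mol in electronic energy between the minima at the two ends of the path at ωB97M-V/def2-TZVP//B3LYP-D3(BJ)/def2-SVP in the gas phase. For the four-membered saddle point the computation arrives at a barrier in electronic energy above the minimum at the reactant end of the path at ωB97M-V/def2-TZVP//B3LYP-D3(BJ)/def2-SVP in the gas phase that comes to 53.8 kcal/mol. Set against this number, the blind forecast of 41.0 kcal/mol for the barrier in electronic energy above the minimum at the reactant end of the path at ωB97M-V/def2-TZVP//B3LYP-D3(BJ)/def2-SVP in the gas phase lies 12.8 kcal/mol under the calculated value.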